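Which bonds have to be made and broken in `O=C(C(F)(F)F)[C:8]#[N+:3][S-:5].FC(F)(F)Oc1ccc([C:1]#[N:9])cc1>>O=C(C(F)(F)F)[c:8]1[n:3][s:5][c:1](-c2ccc(OC(F)(F)F)cc2)[n:9]1`, and what does the barrier of this step say for a further reaction of its class?

As drawn, from left to right, this step is a 1,3-dipolar cycloaddition of a nitrile sulfide to a nitrile.

The bonds to be made are C8-N9 and S5-C1. Nothing breaks outright: C8-N3 and N9-C1, each drawn as a triple bond in its reactant, both remain as bonds of the ring in the product.

One molecule is the nitrile sulfide, a chain of the three atoms C8, N3 and S5, with a triple bond from C8 to N3 and a single bond from N3 to S5. N3 carries the formal positive charge and S5 the formal negative charge. C8 has one other neighbour, the carbonyl carbon of a trifluoroacetyl group, and that carbon also bears the carbonyl oxygen and a trifluoromethyl group. S5 is the bare end of the chain and carries no substituent.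

The other molecule is a benzonitrile, neutral as drawn, whose cyano group consists of C1 and N9. C1 is attached to a benzene ring, and the position para to C1 on that ring carries a trifluoromethoxy group, bound through its oxygen. N9 is the bare end of the cyano group.

The two new bonds join the ends of the chain to the two atoms of the cyano group: C8 to N9 and S5 to C1. N3, the middle atom of the chain, takes no new partner.

The product holds a new five-membered ring, a thiadiazole, made up of C8, N3, S5, C1 and N9. In it, C8 bears the trifluoroacetyl group, C1 bears the benzene ring with its trifluoromethoxy group, S5 lies between N3 and C1, and N9 lies between C1 and C8.

In this class two molecules meet at the saddle point; level, geometries and harmonic frequencies: B3LYP-D3(BJ)/def2-SVP; ideal gases, 298.15 K, 1 atm each; barriers count from the separated molecules.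

From electronic to Gibbs free energy a barrier adds three changes: zero-point energy, thermal enthalpy, and entropy times minus the temperature.

In electronic energy 3.7 kcal/mol, in free energy 17.5 kcal/mol: this reaction's correction comes to +13.8 kcal/mol.

Two molecules become one unit at the saddle point, so free motion turns into vibration: the entropy term alone comes to +13.4 kcal/mol.

Over 30 counted reactions of the class: a median of +12.6 kcal/mol, +11.7 kcal/mol to +13.9 kcal/mol for four in five; here it lies inside that range.

A margin of 1.3 kcal/mol around the electronic barrier plus 12.6 kcal/mol took in at least four in five of these reactions: keep it for a further reaction.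

Here: 16.3 kcal/mol by the sum, 17.5 kcal/mol by the calculation: 1.2 kcal/mol apart, inside the margin.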